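Reading the groups off the drawing, for later: `C=C/[CH:9]=[N+:4](/C)[O-:7].C[C:2](C(F)(F)F)=[O:8]>>C=C[C@H:9]1[N:4](C)[O:7][C@@:2](C)(C(F)(F)F)[O:8]1`. As drawn, from left to right, this step is a 1,3-dipolar cycloaddition of a nitrone to a carbonyl group.

The left side has two molecules. The nitrone carries a vinyl group and a hydrogen on its carbon C9 and a methyl group on its nitrogen N4. O7 is the oxygen on N4, with a formal minus charge facing the formal plus on N4. The carbonyl partner carries a methyl group and a trifluoromethyl group on C2, and O8 is its carbonyl oxygen. The right side has one molecule with no formal charges, a ring of five atoms running C9, N4, O7, C2, O8.

Two bonds are new on the product side, each joining an atom of the nitrone to an atom of the carbonyl partner: C9-O8 forms, and O7-C2 forms. What goes is the second bond of each reacting double bond: C9-N4 drops to a single bond, and O8-C2 drops to a single bond. No pair of atoms loses its connection outright. C2 now bears two ring oxygens, O7 and O8. The product as drawn has two stereocentres, C9 and C2, each with a defined configuration.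

The level is B3LYP-D3(BJ)/def2-SVP in the gas phase, for geometries and harmonic frequencies too; in this class two molecules become one; a reaction energy here is the product side's energy less the reactant side's, taken between the separate, relaxed molecules of the two sides; free energies are for ideal gases at 298.15 K, each species at 1 atm; the entropy term of a correction is minus that temperature times the change of entropy, so a loss of entropy gives it a plus sign. This step's reaction energy is -14.7 kcal/mol in electronic energy and 3.5 kcal/mol in free energy: a correction of +18.2 kcal/mol. By itself the entropy term is +15.9 kcal/mol: of two molecules' translation and rotation only one molecule's is left in the product; the rest of the correction, +2.3 kcal/mol, is zero-point energy and thermal enthalpy. Whatever the class, over 30,148 computed steps in which two molecules become one, the largest with 28 non-hydrogen atoms, the correction has a median of +18.1 kcal/mol, and four in five lie between +16.0 kcal/mol and +19.8 kcal/mol; so the rule by the count of molecules reads, for a step of no known class: its electronic reaction energy plus 18.1 kcal/mol, with 2.1 kcal/mol as the margin. That margin comes from the classes counted, most of them cycloadditions, and does not hold for every class: many steps that join two molecules add only about 15 kcal/mol. Among 39 counted steps of this class the median correction is +18.1 kcal/mol; +17.3 kcal/mol to +18.9 kcal/mol holds four in five; the step told here stands inside that range. The class's own rule puts the reaction energy in free energy of a further step of the class at its electronic reaction energy plus 18.1 kcal/mol, margin 0.8 kcal/mol (how far that range reaches from its median: at least four in five of the counted steps stay within that margin); what the margin covers is the correction's spread, not the error of a reaction energy. On this step, by the count of molecules alone, -14.7 kcal/mol plus 18.1 kcal/mol gives 3.4 kcal/mol, which lies 0.1 kcal/mol from the computed 3.5 kcal/mol: inside the count's margin of 2.1 kcal/mol. The class's rule yields -14.7 kcal/mol plus 18.1 kcal/mol, that is 3.4 kcal/mol, and leaves 0.1 kcal/mol to the computed 3.5 kcal/mol: inside the class's margin of 0.8 kcal/mol; here the two rules come equally near.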